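Notes to self on one saddle point and the several numbers it can be quoted as. Start with the drawing: `COC(=O)C[C:5]#[N+:3][N-:7]/[C:9](C)=[N:4]/c1ccccc1>>COC(=O)C[c:5]1[n:3][n:7][c:9](C)[n:4]1-c1ccccc1`. C5 is the terminal carbon of the carbon-nitrogen triple bond, and it carries a methylene that leads on to the methyl ester group. N3 next to it has the positive formal charge and N7 the negative one. C9 carries a methyl group and is double-bonded to N4, and N4 carries the phenyl ring. C5-N4 is the one bond drawn as forming. The product is drawn with a five-membered ring. As drawn, from left to right, this step is a ring closure of an N-imidoyl nitrile imine to a 4H-1,2,4-triazole.

What is open? How high is the barrier to closing C5-N4? From where is it counted? Does the number move with the level of theory or the medium? Where does the step lead?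

Before any energy, the convention: energies are given in electronic energy at ωB97M-V/def2-TZVP//B3LYP-D3(BJ)/def2-SVP in the gas phase and a barrier is counted from the reactant at its lowest located minimum, unless something else is named. The calculation finds a 1.4 kcal/mol barrier at ωB97M-V/def2-TZVP//B3LYP-D3(BJ)/def2-SVP in the gas phase, in electronic energy, above the reactant at its lowest located minimum.

Now the starting point. The zero in that figure is the reactant at its lowest located minimum. The path has a minimum at its reactant end too, and that is a starting point of its own. Beside the first figure stands a 1.4 kcal/mol barrier at ωB97M-V/def2-TZVP//B3LYP-D3(BJ)/def2-SVP in the gas phase, in electronic energy, above the minimum at the reactant end of the path.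

Next, the level of theory, with the geometries left alone. Keeping the structures of the saddle point and of the minima on both sides as B3LYP-D3(BJ)/def2-SVP gave them, the barrier in electronic energy above the reactant at its lowest located minimum in the gas phase is 2.8 kcal/mol at B3LYP-D3(BJ)/def2-SVP, 1.9 kcal/mol at B3LYP-D3(BJ)/6-31G(d), 2.7 kcal/mol at B3LYP-D3(BJ)/def2-TZVP, 2.0 kcal/mol at ωB97X-D/6-311+G(d,p) and 1.4 kcal/mol at ωB97M-V/def2-TZVP. Each alternative also gets its own comparison against the level of the geometry. Start with the first of the three: from B3LYP-D3(BJ)/def2-SVP to B3LYP-D3(BJ)/6-31G(d)//B3LYP-D3(BJ)/def2-SVP the barrier, counted from the reactant at its lowest located minimum, moves by 0.9 kcal/mol: the two values count as about the same; both barriers are in electronic energy in the gas phase. Staying with the same functional, from B3LYP-D3(BJ)/def2-SVP to B3LYP-D3(BJ)/def2-TZVP//B3LYP-D3(BJ)/def2-SVP the barrier, counted from the reactant at its lowest located minimum, moves by 0.1 kcal/mol: the two values count as about the same; both barriers are in electronic energy in the gas phase. Changing the functional as well, from B3LYP-D3(BJ)/def2-SVP to ωB97X-D/6-311+G(d,p)//B3LYP-D3(BJ)/def2-SVP the barrier, counted from the reactant at its lowest located minimum, moves by 0.8 kcal/mol: the two values count as about the same; both barriers are in electronic energy in the gas phase.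

Last among the settings comes the medium, with four continuum treatments to go through. For the first one, at B3LYP-D3(BJ)/def2-SVP, in electronic energy, a conductor-like polarizable continuum model of acetonitrile in place of the gas phase moves the barrier, counted from the reactant at its lowest located minimum, by 0.5 kcal/mol: the two values count as about the same. For the second, with the same solvent, at B3LYP-D3(BJ)/def2-SVP, in electronic energy, the SMD (solvation model based on density) continuum model of acetonitrile in place of the gas phase moves the barrier, counted from the reactant at its lowest located minimum, by 0.2 kcal/mol: the two values count as about the same. Changing the solvent, at B3LYP-D3(BJ)/def2-SVP, in electronic energy, a conductor-like polarizable continuum model of toluene in place of the gas phase moves the barrier, counted from the reactant at its lowest located minimum, by 0.3 kcal/mol: the two values count as about the same. Changing the model once more, at B3LYP-D3(BJ)/def2-SVP, in electronic energy, the SMD (solvation model based on density) continuum model of toluene in place of the gas phase moves the barrier, counted from the reactant at its lowest located minimum, by 0.3 kcal/mol: the two values count as about the same.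

Now where the step leads, which is the closed ring as drawn. The step shows a reaction energy of -63.6 kcal/mol at ωB97M-V/def2-TZVP//B3LYP-D3(BJ)/def2-SVP in the gas phase, in electronic energy, between the minima at the two ends of the path. The path also carries a reaction energy of -55.7 kcal/mol at B3LYP-D3(BJ)/def2-SVP in the gas phase, in electronic energy, between the minima at the two ends of the path.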